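The structures of `O=[C:6]=[CH:4]Cl.COC(OC)[CH:8]=[O:3]>>COC(OC)[C@@H:8]1[C@H:4](Cl)[C:6](=O)[O:3]1` show which groups sit at the reacting atoms: a chlorine and a hydrogen on C4, a hydrogen and a dimethoxymethyl group on C8.

As drawn, from left to right, this step is a [2+2] cycloaddition of a ketene with a carbonyl compound to a beta-lactone.

The ketene `O=[C:6]=[CH:4]Cl` has C6 at its centre, with double bonds to a terminal oxygen and to C4. C6 carries no further substituent, and the chlorine on C4 stands directly on a reacting atom. The aldehyde `COC(OC)[CH:8]=[O:3]` has its carbonyl group between C8 and O3. O3 bears nothing else, while C8 is joined to a saturated carbon that carries one hydrogen and two methoxy groups. The oxygens of those methoxy groups stand two bonds from C8. Neither partner contains a ring, and neither carries a formal charge as drawn.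

Two bonds form between the partners. C4-C8 forms between the chlorine-bearing carbon of the ketene and the aldehyde carbon, and C6-O3 forms between the central carbon of the ketene and the aldehyde oxygen. C4-C6 drops to a single bond, and C8-O3 drops to a single bond. The bonds to hydrogen, to chlorine and to the methoxy groups stay as drawn, as does the double bond from C6 to its terminal oxygen. The drawings fix which bonds change; the sequence of those changes along the path lies outside what they show.

New in the product `COC(OC)[C@@H:8]1[C@H:4](Cl)[C:6](=O)[O:3]1` is a four-membered lactone ring. In it, O3 links C6 and C8, C6 bears the carbonyl oxygen outside the ring, and C4 and C8 are drawn as stereocentres that keep their substituents.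

Barriers from the separated molecules, in electronic energy, in the gas phase, on geometries optimised at B3LYP-D3(BJ)/def2-SVP.

From M06-2X/def2-TZVP to ωB97M-V/def2-TZVP this step's barrier goes from 19.3 kcal/mol to 17.9 kcal/mol: by -1.4 kcal/mol.

The class's own record, 357 steps computed alike: a median move of -0.9 kcal/mol, eight of ten from -1.3 kcal/mol to 0.0 kcal/mol: this step lies under the lower end of that span.

In eight of ten or more of these steps the class's median, added to the barrier at M06-2X/def2-TZVP, gave the barrier at ωB97M-V/def2-TZVP to within 0.9 kcal/mol: on a next step of the class computed alike allow for that much.

Held against this step: the sum, 18.4 kcal/mol, lies 0.5 kcal/mol from the barrier at ωB97M-V/def2-TZVP, 17.9 kcal/mol: inside the allowance.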